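`O=C[C:2](C=O)=[S+:7][O-:6].CS[CH:5]=[CH2:8]`

Five atoms make up the ring in which the bonds change: C2, S7 and O6 from one partner, C8 and C5 from the other. The reaction as drawn is `O=C[C:2](C=O)=[S+:7][O-:6].CS[CH:5]=[CH2:8]>>CS[C@H:5]1[O:6][S:7][C:2](C=O)(C=O)[CH2:8]1`. As drawn, from left to right, this step is a 1,3-dipolar cycloaddition of a sulfine (a thiocarbonyl oxide) to an alkene.

Start with what is on the page. In `O=C[C:2](C=O)=[S+:7][O-:6]`, C2 carries two aldehyde groups and is double-bonded to S7, and S7 in turn carries O6. The formal plus charge is on S7 and the formal minus charge is on O6. In `[CH2:8]=[CH:5]SC`, the methylthio group stands on C5, and C8 is the bare methylene end of the alkene. The product `CS[C@@H:5]1[CH2:8][C:2](C=O)(C=O)[S:7][O:6]1` is a five-membered ring with sulfur and oxygen as neighbours. Both aldehyde groups remain on C2, and the methylthio group remains on C5. Reading the two sides against each other, two new bonds form: C2-C8 and O6-C5. C2-S7 drops to a single bond, and C8-C5 drops to a single bond as well. S7 keeps both its neighbours, C2 and O6. C5 ends up joined to O6, to C8 and to the sulfur of the methylthio group.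

Before any figures, two conventions. For the numbers that come, here the level is B3LYP-D3(BJ)/def2-SVP in the gas phase, energies are told in electronic energy and a barrier is measured from the complex of the two partners, save where something else is named. The path computed for this step runs through the exo saddle point. For the bonds, the bond orders are of Wiberg's kind, in the IAO basis.

Where on the way does the transition state lie? The transition state comes at 43% of the stretch of the path in which the bonds change. Look at C2-C8 and O6-C5 there: 43% of the way along the stretch of the path in which the bonds change, the electronic energy at B3LYP-D3(BJ)/def2-SVP in the gas phase lies 12.6 kcal/mol above the complex of the two partners; C2-C8 measures 2.05 Å (bond order 0.46), O6-C5 measures 2.34 Å (0.25).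

How high is that transition state? The calculation gives a 12.6 kcal/mol barrier above the complex of the two partners, in electronic energy at B3LYP-D3(BJ)/def2-SVP in the gas phase. Re-evaluated on the same structures, the figure is a 20.2 kcal/mol barrier above the complex of the two partners, in electronic energy at ωB97M-V/def2-TZVP//B3LYP-D3(BJ)/def2-SVP in the gas phase.

How far have the two forming bonds come at that saddle point? At the transition state the two forming bonds stand, on average, at 36% of their change in bond order; under 40% counts as early and over 60% as late, so it is early; the per cent of the stretch measures something else, the place on the way. And which of the two has come further there? C2-C8 is further along than O6-C5 at the transition state.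

Do C2-C8 and O6-C5 change together, or one after the other? Along the path O6-C5 lags behind C2-C8. Along the path the bonds change in one stage. Where does each of them reach the middle of its change? C2-C8 reaches half of its change at 45% of the stretch of the path in which the bonds change, and O6-C5 reaches half of its change at 65% of that stretch.

Now take C2-C8 and O6-C5 once more, with the ring atoms C5 and O6 in close contact: 98% of the way along the stretch of the path in which the bonds change, the electronic energy at B3LYP-D3(BJ)/def2-SVP in the gas phase lies 20.5 kcal/mol below the complex of the two partners; C2-C8 measures 1.56 Å (bond order 0.95), O6-C5 measures 1.59 Å (0.85). The point at 98% of that stretch is not the path's end: its energy stands 12.5 kcal/mol above the minimum at the product end of the path. The step shows a -33.0 kcal/mol reaction energy between the minima at the two ends of the path, in electronic energy at B3LYP-D3(BJ)/def2-SVP in the gas phase.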